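`COCc1cccc[c:2]1-[c:1]1[n:4][o:8][c:7](=O)[o:6]1>>COCc1cccc[c:2]1[N:4]=[C:1]=[O:6].O=[C:7]=[O:8]`

`O=[c:7]1[o:8][n:4][c:1](-[c:2]2ccccc2Br)[o:6]1>>O=[C:7]=[O:8].Brc1cccc[c:2]1[N:4]=[C:1]=[O:6]`

One class holds both reactions shown: taken from left to right as drawn, either one is a loss of carbon dioxide from a dioxazolone to an isocyanate (the Lossen type).

A single group separates the two reactions: the methoxymethyl member carries a methoxymethyl group on its benzene ring, and the bromo member carries a bromine atom at that ring position. On the left-hand side of each reaction stands one molecule, a benzene ring whose carbon C2 bears a five-membered ring of the atoms C1, N4, O8, C7 and O6; C2 is bonded to C1, and C7 also bears a carbonyl oxygen outside the ring. On the right-hand side stand two molecules. One is a benzene ring whose C2 bears the chain N4, C1, O6. The other is carbon dioxide, made up of C7, O8 and the carbonyl oxygen. In both members, one bond forms and three break. C2-N4 forms. C2-C1, N4-O8 and C7-O6 are lost. C1-O6 rises to a double bond, as does O8-C7. On the left-hand side the changed group stands on the ring carbon next to C2, which bears C1; on the right-hand side it stands on that same ring carbon, next to C2, which bears N4.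

A difference of 1.0 kcal/mol or less is too close to call; above that, the lower reaction energy is the more negative or less positive one; one definition serves both members: right-hand side less left-hand side, taken between the separate, relaxed molecules of the two sides; the four numbers rest on the structures optimised at B3LYP-D3(BJ)/def2-SVP; gas phase and electronic energy are common to the four reaction energies.

Taken at B3LYP-D3(BJ)/def2-SVP, the reaction energy is -42.5 kcal/mol in the methoxymethyl member's case and -46.3 kcal/mol in the bromo member's; the difference comes to 3.8 kcal/mol, and the lower value belongs to the bromo member.

The reaction energies at B3LYP-D3(BJ)/def2-TZVP are -46.5 kcal/mol (the methoxymethyl member) and -50.1 kcal/mol (the bromo member); the bromo member's reaction energy is the lower of the two, by 3.6 kcal/mol.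

Run the bromo member's reaction forwards and the methoxymethyl member's backwards, on paper: the energy of that exchange is the bromo member's reaction energy less the methoxymethyl member's.

On going from B3LYP-D3(BJ)/def2-SVP to B3LYP-D3(BJ)/def2-TZVP the reaction energy of the methoxymethyl member shifts by -4.0 kcal/mol, the one of the bromo member by -3.8 kcal/mol: the difference goes from -3.8 kcal/mol to -3.6 kcal/mol, a change of 0.2 kcal/mol.

For 269 pairs from 190 reactions of the class, this change of level shifts a reaction energy by 3.8 kcal/mol and the difference within a pair by 0.1 kcal/mol, median sizes; in eight pairs out of ten the difference changes by at most 0.3 kcal/mol; ranking is possible at B3LYP-D3(BJ)/def2-SVP for 104 pairs: at B3LYP-D3(BJ)/def2-TZVP the ranking comes out the same in 101, opposite in none, too close to call in 3; this pair is part of that count.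

For one more pair from the class, take the difference as it stands at B3LYP-D3(BJ)/def2-SVP and use that value at B3LYP-D3(BJ)/def2-TZVP: eight pairs out of ten stay within 0.3 kcal/mol; the lower member stays the lower in 101 of 104 pairs that can be ranked; the 0.1 kcal/mol of a difference compares with 3.8 kcal/mol for a reaction energy on its own: at least double; what is measured is the change of level, not the error of either level.

The rule, applied to this pair, misses by 0.2 kcal/mol, within the 0.3 kcal/mol allowed; the bromo member stays the lower member, at B3LYP-D3(BJ)/def2-SVP and at B3LYP-D3(BJ)/def2-TZVP.

How often such an estimate holds was counted on some computed cases of the class; for further cases it may hold less often.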